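A: Start at the reactant end, with every bond still as drawn: `N#[C:6]/[C:4](=[CH:8]/N)[NH2:2]`. C4 carries the cyano carbon C6 and the amino nitrogen N2, and it is double-bonded to C8, which bears a hydrogen and the other amino group.

B: And the product?

A: `N#[C:6][CH:8](N)[C-:4]=[NH2+:2]`. The cyano group now stands on C8. C4 is left with two neighbours, C8 and N2, and is drawn with a negative formal charge next to a positive N2.

B: So this is a shift of the cyano group from one carbon to its neighbour. Name the bonds.

A: C8-C6 forms. C4-C6 breaks. In the drawings C4-C8 drops to a single bond and C4-N2 rises to a double bond.

B: C4, C8 and C6 are then the three atoms that make a ring at the transition state, with C4-N2 outside it. What do we ask?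

A: How high is the barrier? Where on the path does the transition state lie? And how do the lengths and bond orders of the two bonds to C6 stand at the points we visit?

B: Conventions before any number, please.

A: For the bonding, charges are IAO charges and bond orders are Wiberg bond orders in the IAO basis. For the energies, unless something else is named, an energy here is an electronic energy at B3LYP-D3(BJ)/def2-SVP in the gas phase, and a barrier is counted from the minimum at the reactant end of the path.

B: Then walk along the path. Where do you stop for a look at C6 between its two carbons?

A: At a point near the start of the stretch: at 23% of the stretch of the path in which the bonds change the electronic energy at B3LYP-D3(BJ)/def2-SVP in the gas phase is 51.3 kcal/mol above the minimum at the reactant end of the path, with C8-C6 at 1.95 Å (bond order 0.18), C4-C6 at 1.46 Å (1.03).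

B: Next I want the top of the profile. Same three atoms, same two distances to C6. Where is it?

A: On that, the transition state comes at 58% of the stretch of the path in which the bonds change. Looking at the triangle there, at 58% of the stretch of the path in which the bonds change the electronic energy at B3LYP-D3(BJ)/def2-SVP in the gas phase is 67.2 kcal/mol above the minimum at the reactant end of the path, with C8-C6 at 1.64 Å (bond order 0.66), C4-C6 at 1.70 Å (0.59).

B: How does the calculation class that position?

A: By its own measure, judged by how far the bond changes have come, the transition state is central.

B: Does the profile show any resting place for C6 between the two carbons?

A: As for the shape, the path has a single stage.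

B: And each of the two bonds to C6, taken by itself: where does its change reach the middle?

A: For the new bond, C8-C6 reaches half of its change at 49% of the stretch of the path in which the bonds change. For the old one, C4-C6 reaches half of its change at 60% of that stretch.

B: That leaves the height. State it as a barrier, and then give the same geometries with the other functional.

A: The shift of the cyano group has a 67.2 kcal/mol barrier in electronic energy above the minimum at the reactant end of the path at B3LYP-D3(BJ)/def2-SVP in the gas phase. The single-point energies on the same structures give a 66.6 kcal/mol barrier in electronic energy above the minimum at the reactant end of the path at ωB97M-V/def2-TZVP//B3LYP-D3(BJ)/def2-SVP in the gas phase.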